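`CC(C)C[C:4]#[N+:8][N-:2][C:3](C)=[O:1]`

Read from the structures as drawn, an isobutyl group sits on C4 and a methyl group on C3 in `CC(C)C[C:4]#[N+:8][N-:2][C:3](C)=[O:1]>>CC(C)C[c:4]1[o:1][c:3](C)[n:2][n:8]1`. The step drawn here, read from left to right, is a ring closure of an N-acyl nitrile imine to a 1,3,4-oxadiazole. The starting material `CC(C)C[C:4]#[N+:8][N-:2][C:3](C)=[O:1]` is an open chain. Its isobutyl group is attached to C4 through a methylene carbon, and the only other neighbour of C4 is N8, joined to it by a triple bond. N8 carries a formal positive charge and is bonded to N2, which carries a formal negative charge. N2 is bonded in turn to C3, and C3 bears the methyl group and a double bond to the oxygen O1. The reacting chain runs C4, N8, N2, C3, O1; its two ends are C4 and O1, so a bond between them closes a ring. C4-O1 is the one bond that forms, and no bond breaks. Three bonds along the chain change their drawn order: C3-O1 drops to a single bond, N2-C3 rises to a double bond, and C4-N8, a triple bond in the starting material, is a double bond in the product. The bond between the two nitrogens is drawn single on both sides. The product `C[c:3]1[n:2][n:8][c:4](CC(C)C)[o:1]1` has a new five-membered ring closed by C4-O1 and carries no formal charges; O1 now bears C3 and C4, and C4 bears the isobutyl group, O1 and N8. On geometries from B3LYP-D3(BJ)/def2-SVP throughout: electronic energies in the gas phase, with barriers from the reactant at its lowest located minimum. This step's barrier reads 8.0 kcal/mol at B3LYP/def2-SVP and 7.3 kcal/mol at B3LYP-D3(BJ)/def2-SVP, a move by -0.7 kcal/mol. Over 97 steps of the class, computed alike, that change has a median of -1.1 kcal/mol; its middle eight tenths run from -1.2 kcal/mol to -0.8 kcal/mol: this step lies over the upper end of that span. In eight of ten or more of these steps the class's median, added to the barrier at B3LYP/def2-SVP, gave the barrier at B3LYP-D3(BJ)/def2-SVP to within 0.3 kcal/mol: on a next step of the class computed alike allow for that much. For this step the sum did not come within the allowance: 6.9 kcal/mol, 0.4 kcal/mol from its barrier at B3LYP-D3(BJ)/def2-SVP; without the median added the miss is 0.7 kcal/mol; this step is one of the 97 steps counted.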